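I start from the drawing: `Fc1ccccc1C[S:2][O:3][CH2:4][C:9]#[CH:6]>>Fc1ccccc1C[S@@:2]([CH:6]=[C:9]=[CH2:4])=[O:3]`. S2 carries a benzyl group with a fluorine on its ring, and its other neighbour is O3. O3 sits on C4, a methylene. C4 sits on C9, and C9 is triply bonded to C6, the terminal carbon with one hydrogen. On the right, S2 holds C6 and has a double bond to O3, and C6, C9 and C4 make up an allene with a methylene end. So C6-S2 forms and C4-O3 breaks. C9-C4 rises to a double bond, and O3-S2 rises to a double bond. At the transition state the reacting atoms form a ring of five atoms. The step drawn here, read from left to right, is a [2,3]-sigmatropic rearrangement of a propargylic sulfenate to an allenyl sulfoxide.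

The forecaster reasoned that the sulfenate would start with a weak sulfur-oxygen single bond and a comparatively weak carbon-oxygen bond. It reasoned that the product would gain a strong sulfur-oxygen double bond and a new carbon-sulfur bond. The forecaster judged that turning the alkyne into an allene would cost something but that the step should still be clearly downhill. The barrier should be low, the forecaster expected, with a compact cyclic transition state and a well-placed sulfur lone pair. It also thought the propargylic carbon-oxygen bond would be weakened and that the driving force would pull the transition state early.

Now I need a footing for numbers: barriers are counted from the reactant at its lowest located minimum; unless something else is named they are given in electronic energy, in the gas phase, at ωB97M-V/def2-TZVP//B3LYP-D3(BJ)/def2-SVP. The calculation assigns this step a barrier of 22.8 kcal/mol in electronic energy above the reactant at its lowest located minimum at ωB97M-V/def2-TZVP//B3LYP-D3(BJ)/def2-SVP in the gas phase. The blind forecast of 15.0 kcal/mol for the barrier in electronic energy above the reactant at its lowest located minimum at ωB97M-V/def2-TZVP//B3LYP-D3(BJ)/def2-SVP in the gas phase lies 7.8 kcal/mol under the calculated value.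

I take that as my baseline and go through the kinds of energy. Zero-point energy comes next, and with it the step has a barrier of 21.3 kcal/mol in electronic energy with zero-point energy above the reactant at its lowest located minimum at ωB97M-V/def2-TZVP//B3LYP-D3(BJ)/def2-SVP in the gas phase. Enthalpy gives a barrier of 20.9 kcal/mol in enthalpy above the reactant at its lowest located minimum at ωB97M-V/def2-TZVP//B3LYP-D3(BJ)/def2-SVP in the gas phase. Free energy is my next stop, at a barrier of 22.7 kcal/mol in free energy (harmonic, 1 atm) above the reactant at its lowest located minimum at ωB97M-V/def2-TZVP//B3LYP-D3(BJ)/def2-SVP in the gas phase. With the other standard state I write a barrier of 22.7 kcal/mol in free energy (harmonic, 1 M) above the reactant at its lowest located minimum at ωB97M-V/def2-TZVP//B3LYP-D3(BJ)/def2-SVP in the gas phase.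

The low modes need a word. In the treatment after Grimme, each vibration's entropy lies between that of a harmonic oscillator and that of a free rotor, the softer the vibration the closer to the rotor, while zero-point energy and enthalpy stay harmonic. That treatment yields a barrier of 22.0 kcal/mol in free energy (low modes after Grimme, 1 atm) above the reactant at its lowest located minimum at ωB97M-V/def2-TZVP//B3LYP-D3(BJ)/def2-SVP in the gas phase. Its other standard state yields a barrier of 22.0 kcal/mol in free energy (low modes after Grimme, 1 M) above the reactant at its lowest located minimum at ωB97M-V/def2-TZVP//B3LYP-D3(BJ)/def2-SVP in the gas phase.

Then the starting point. The minimum at the reactant end of the path is a zero of its own. Counted from there, I have a barrier of 22.8 kcal/mol in electronic energy above the minimum at the reactant end of the path at ωB97M-V/def2-TZVP//B3LYP-D3(BJ)/def2-SVP in the gas phase.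

Last, where the step leads. The path ends with a -5.5 kcal/mol reaction energy in electronic energy between the minima at the two ends of the path at ωB97M-V/def2-TZVP//B3LYP-D3(BJ)/def2-SVP in the gas phase. The two sides show a -5.6 kcal/mol reaction energy in electronic energy between the separate, relaxed molecules of the two sides at ωB97M-V/def2-TZVP//B3LYP-D3(BJ)/def2-SVP in the gas phase. The geometry level has a 1.2 kcal/mol reaction energy in electronic energy between the minima at the two ends of the path at B3LYP-D3(BJ)/def2-SVP in the gas phase. The blind forecast of -19.0 kcal/mol for the reaction energy in electronic energy between the separate, relaxed molecules of the two sides at ωB97M-V/def2-TZVP//B3LYP-D3(BJ)/def2-SVP in the gas phase lies 13.4 kcal/mol under the calculated value.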